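What can the structures alone tell? Take the ether `C/[CH:7]=[CH:4]/[CH2:2][O:8]/[CH:5]=[CH:3]/c1cc(F)cc(F)c1`. C3 carries the 3,5-difluorophenyl ring, C5 stands next to it and is bonded to O8, O8 is bonded to C2, and C7, at the other end of the allyl part, carries a methyl group. The second ether, `C/[CH:7]=[CH:4]/[CH2:2][O:8]/[CH:5]=[CH:3]/C1CC1`, has a cyclopropyl ring on C3 and is the same in every other atom. The one change thus sits directly on a reacting atom.

Which bonds have to change? The reaction as drawn is `C/[CH:7]=[CH:4]/[CH2:2][O:8]/[CH:5]=[CH:3]/c1cc(F)cc(F)c1>>C[C@H:7]([CH:4]=[CH2:2])[C@@H:3](c1cc(F)cc(F)c1)[CH:5]=[O:8]`. C3-C7 forms and O8-C2 breaks. C5-O8 rises to a double bond and C2-C4 rises to a double bond, while C3-C5 and C4-C7 each drop to a single bond. The path in question runs through a boat-shaped transition state, in which the reacting atoms form a ring of six atoms.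

What should the new group do to the barrier? From these structures one would expect the aryl ring to give up much of its conjugation with the double bond on the way to the transition state. The forecaster reasoned that the cyclopropyl ring would have less conjugation to lose. The forecaster also argued that the boat would bring the broad aryl ring into closer contact with the allyl fragment than the compact cyclopropyl ring. The forecaster thought that the pull of the aryl ring on developing charge would offset part of the penalty. The forecaster concluded that the cyclopropyl member should have the lower barrier, and it guessed a size for the gap.

Unless something else is named, barriers are counted from the reactant at its lowest located minimum and given in electronic energy, in the gas phase, at ωB97M-V/def2-TZVP//B3LYP-D3(BJ)/def2-SVP. The blind forecast that the cyclopropyl member would have the lower barrier does not hold: the barrier in electronic energy above the reactant at its lowest located minimum at ωB97M-V/def2-TZVP//B3LYP-D3(BJ)/def2-SVP in the gas phase for the cyclopropyl member, 35.6 kcal/mol, is higher than that for the 3,5-difluorophenyl member, 33.9 kcal/mol. On the size of the gap, the blind forecast of 2.0 kcal/mol for the gap by which the cyclopropyl member would lie below the other, both barriers taken in electronic energy above the reactant at its lowest located minimum at ωB97M-V/def2-TZVP//B3LYP-D3(BJ)/def2-SVP in the gas phase, came out 3.7 kcal/mol too large.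

What, then, is the difference between the two members? The barrier in electronic energy above the reactant at its lowest located minimum at ωB97M-V/def2-TZVP//B3LYP-D3(BJ)/def2-SVP in the gas phase of the 3,5-difluorophenyl member lies 1.7 kcal/mol below that of the cyclopropyl member.

What has to be looked at in each transition state? The group stands on C3. The bond to ask about is C3-C7, the one forming at that atom, and then O8-C2. The bond orders are of Wiberg's kind, in the IAO basis, at B3LYP-D3(BJ)/def2-SVP. The two members are about the same in the C3-C7 distance, the O8-C2 distance, the mean share of their change in bond order that the two forming and breaking bonds have made and the synchronicity, all at the transition state.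

Within each member, which of the two bonds has come further? O8-C2 is further along than C3-C7 at the transition state of the 3,5-difluorophenyl member, and O8-C2 is further along than C3-C7 at the transition state of the cyclopropyl member.

Where on the path does the saddle point sit? The transition state is central in both members.

Where does the step end? The reaction energy in electronic energy between the reactant and the product, each at its lowest located minimum at ωB97M-V/def2-TZVP//B3LYP-D3(BJ)/def2-SVP in the gas phase for the 3,5-difluorophenyl member, -13.1 kcal/mol, is higher than that for the cyclopropyl member, -15.7 kcal/mol.

One check remains: what barriers does the method behind the geometries give for the pair? The barrier in electronic energy above the reactant at its lowest located minimum at B3LYP-D3(BJ)/def2-SVP in the gas phase for the 3,5-difluorophenyl member, 27.1 kcal/mol, is lower than that for the cyclopropyl member, 28.6 kcal/mol.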